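For the bonds to be made and broken, read the labels in `C1[C@@H](OC(=O)c2c(C)[c:2]c(c(O)c2OC)OC[CH:5]=[CH2:3])[C@@](C)(O)C(=O)C2=C1C=C(OC2)CCC>>CCCC1=CC2=C(CO1)C(=O)[C@@](C)([C@@H](C2)OC(=O)c1c(OC)c(O)c2OC[CH:5][CH2:3][c:2]2c1C)O`. C3-C2 forms. As drawn, no bond breaks. C3-C5 turns into a single bond. The radical centre sits on C2 in the reactant and on C5 in the product.

In kind, the step is a six-membered ring closure by an aryl radical onto an allyl group.

What sits on the reacting atoms? C2 belongs to the benzene ring and carries no hydrogen. Its two ring neighbours bear the allyl ether oxygen and a methyl group. The same ring also bears a hydroxyl group, a methoxy group and the ester group. C3 is the terminal methylene of the allyl group. C5 is joined to C3 and to the methylene that carries the ether oxygen.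

Which alkene carbon does C2 bond to? The labels name C3, the terminal one. The new ring of the product counts six atoms, the ether oxygen among them.

How long are C3-C2 and C3-C5 at the transition state? The optimised structure has C3-C2 measuring 2.31 Å in the transition state, beside C3-C5 of length 1.35 Å at the transition state. Set next to these stands C3-C5 measuring 1.32 Å at the start of the path. The closed ring then appears with C3-C2 measuring 1.51 Å at the path's product end and C3-C5 measuring 1.48 Å at the path's product end.

How high is the step, and where does it finish? Here, gas-phase free energy (298 K, 1 atm, low modes after Grimme) is meant, measured from the path's first minimum. The source of energies and coordinates is a neural network potential named OrbMol v2. The closure of the ring carries a barrier that comes to 8.5 kcal/mol. The calculation completes the step with a reaction energy of -35.4 kcal/mol from the first minimum to the last. One initial conformer stands behind the barrier. The potential was built to copy ωB97M-V in def2-TZVPD.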